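`[RhH2+:7]<-1<-2(<-[CH2:6]=[CH:2]2[C@H]2[C@H](CO)N=C([O:5]2)/C=C/c2ccc(cc2)-c2ccccc2)(<-[P:3](C)(C)c2c([P:8]1(C)C)cccc2)<-[OH:4]C`

We begin at the board with the bonds around H7, in this step: `[RhH2+:7]<-1<-2(<-[CH2:6]=[CH:2]2[C@H]2[C@H](CO)N=C([O:5]2)/C=C/c2ccc(cc2)-c2ccccc2)(<-[P:3](C)(C)c2c([P:8]1(C)C)cccc2)<-[OH:4]C>>[RhH+:7]<-1(<-[OH:4]C)([C@H:2]([CH3:6])[C@@H]2[O:5]C(/C=C/c3ccc(-c4ccccc4)cc3)=N[C@H]2CO)<-[P:8](C)(C)c2c([P:3]1(C)C)cccc2` C6-H7 forms, and Rh7-H7 and Rh7-C6 pass into an agostic contact. The step is a hydride shift from a cationic rhodium dihydride to the end carbon of a bound alkene. Reading the metal in the drawing, we see H7 on Rh7, with C2 and C6 held side-on beside it. The ligands of Rh7 at the start include bis(dimethylphosphino)benzene and methanol. C2 carries the five-membered ring that holds O5 and a nitrogen, with a hydroxymethyl group on that ring and a biphenyl-tipped vinyl arm at its far carbon. The source of the energies and coordinates is the neural network potential OrbMol v2. The whole is a singly charged cation, computed without a counterion.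

The forecaster saw a note on the starting form, the drawing and the kind of step, and no number. It pictured H7 moving from the metal to C6 while the metal stayed on C2, which gave a secondary alkyl carrying the ring. It reasoned that an electron-poor cationic metal had polarised the alkene and already held the hydride near C6, so the shift would be compact and the barrier low, with the chelate keeping its geometry and the methanol a mere spectator. Two things kept the step from being barrierless in its view: the ring on C2 would be pushed towards the phosphine methyl groups as the metal-carbon bond tightened, and the hydride might sit opposite a weak donor that strengthened its bond. It found a driving force in trading a weak side-on hold and a metal-hydrogen bond for a carbon-hydrogen bond and a metal-alkyl bond. Yet the product was an unsaturated, crowded alkyl whose vacant site only an agostic contact or a nearby ring atom could partly fill, so it judged the step only moderately downhill. For the saddle point it took Rh7-H7 to be stretched only modestly, as a migrating hydride stays near the metal.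

Now we turn to the calculation. The alkene starts lined up with the bond from Rh7 to H7, so no turn is in the barrier. OrbMol v2 aims to copy ωB97M-V/def2-TZVPD; a small network taught at this level on like steps corrected the electronic energies. Zero-point energy is left out of the electronic energies, while a hydrogen moves in this step. Energies are gas-phase electronic energy, measured from the first minimum. We write down a saddle point 3.3 kcal/mol above the start. A single starting conformer lies behind the barrier. The forecast of 7.0 kcal/mol for the barrier proved 3.7 kcal/mol too high. The step ends 2.0 kcal/mol below its start. Beside it we note an activation barrier of 5.3 kcal/mol for the way back. The forecast of -6.0 kcal/mol for end minus start turned out 4.0 kcal/mol too low.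

Next we follow H7 along the path. At the top of the barrier Rh7-H7 measures 1.62 Å; it is 1.58 Å in the starting form and 1.84 Å in the final form. The guess for Rh7-H7 at the saddle point, 1.67 Å, ended up 0.05 Å too long. Rh7-C6 runs from 2.28 Å through 2.24 Å at the top of the barrier to 2.31 Å. C6-H7 is 1.19 Å in the final form. No length is given for C6-H7 at the saddle, where the method is less certain. Though it is not drawn, at the end H7 and C6 are still held by Rh7, an agostic contact. We then read the carbon frame and the chelate. C2-C6 moves from 1.37 Å in the starting form to 1.42 Å at the top of the barrier and to 1.50 Å in the final form. Rh7-C2 is 2.17 Å at the top of the barrier and 2.08 Å in the final form. Rh7-P8 runs from 2.36 Å in the starting form to 2.31 Å at the top of the barrier and to 2.23 Å in the final form. Rh7-P3 comes to 2.28 Å at the top of the barrier, against 2.24 Å in the starting form and 2.33 Å in the final form. Our last look goes to the methanol and the ring. The distance H4···O5 stays at 1.8 Å throughout. Forms with the ligands rearranged were not computed. The other steps of the cycle were not computed.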